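`C[C:6]#[N+:4][CH2-:9].CCO[C:8]#[CH:5]`

A methyl group sits on C6 and an ethoxy group on C8 in `C[C:6]#[N+:4][CH2-:9].CCO[C:8]#[CH:5]>>CCO[C:8]1=[CH:5][C:6](C)=[N:4][CH2:9]1`. C6 is triply bonded to the positively charged N4, whose other neighbour is the methylene end C9, with its negative formal charge. In the second molecule, C8 and C5 are the two ends of the alkyne, and C5 carries a hydrogen. C6 bonds to C5 and C9 bonds to C8, so a five-membered ring closes. C5-C8 and N4-C6, triple on the left, are double bonds on the right. The step drawn here, read from left to right, is a 1,3-dipolar cycloaddition of a nitrile ylide to an alkyne.

The saddle point and the minima on both sides were optimised at B3LYP-D3(BJ)/def2-SVP, and two further levels are single points on those structures. How high is the path from the separated molecules to the saddle point? What does each further level give for that height, with the structures held fixed? And how far apart in energy do the two sides of the step lie?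

Energies are given in electronic energy at B3LYP-D3(BJ)/def2-SVP in the gas phase and a barrier is counted from the separated molecules, unless something else is named. For the step at hand the calculation gives a 6.2 kcal/mol barrier at B3LYP-D3(BJ)/def2-SVP in the gas phase, in electronic energy, above the separated molecules. The first single point on these structures yields an 11.0 kcal/mol barrier at B3LYP/def2-SVP//B3LYP-D3(BJ)/def2-SVP in the gas phase, in electronic energy, above the separated molecules. The second single point yields a 5.3 kcal/mol barrier at PBE0-D3(BJ)/def2-SVP//B3LYP-D3(BJ)/def2-SVP in the gas phase, in electronic energy, above the separated molecules.

Now the two sides of the step. The optimised structures of the ring and of its two parents come out with a -104.1 kcal/mol reaction energy at B3LYP-D3(BJ)/def2-SVP in the gas phase, in electronic energy, between the separate, relaxed molecules of the two sides. The first single point comes to a -98.9 kcal/mol reaction energy at B3LYP/def2-SVP//B3LYP-D3(BJ)/def2-SVP in the gas phase, in electronic energy, between the separate, relaxed molecules of the two sides. The second comes to a -114.9 kcal/mol reaction energy at PBE0-D3(BJ)/def2-SVP//B3LYP-D3(BJ)/def2-SVP in the gas phase, in electronic energy, between the separate, relaxed molecules of the two sides.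

Back at the saddle point, the shifts in the barrier remain to be stated, level by level. At B3LYP-D3(BJ)/def2-SVP, in electronic energy, the D3(BJ) dispersion term lowers the barrier, counted from the separated molecules, by 4.8 kcal/mol. For the second single point, set against B3LYP-D3(BJ)/def2-SVP, PBE0-D3(BJ)/def2-SVP//B3LYP-D3(BJ)/def2-SVP moves the barrier, counted from the separated molecules, by 0.9 kcal/mol: the two values count as about the same; both barriers are in electronic energy in the gas phase.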